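In `FC(F)[C:9]#[N+:4][S-:5].CO[C@H](C)[CH:3]=[O:1]>>CO[C@H](C)[C@H:3]1[C:9](C(F)F)=[N:4][S:5][O:1]1`, a difluoromethyl group sits on C9, and the aldehyde carbon C3 has as its neighbour a carbon that carries a methoxy group, a methyl group and a hydrogen. As drawn, from left to right, this step is a 1,3-dipolar cycloaddition of a nitrile sulfide to a carbonyl group. This way round is one of two ways in which these two partners could add; calculation alone does not settle which way such partners take in an experiment. The first molecule is a chain of C9, N4 and S5: C9 is triply bonded to N4, and N4, with a formal plus charge, is bonded to S5, with a formal minus charge. The second molecule is an aldehyde, with a double bond between C3 and O1. Two bonds form: C9-C3 joins the two carbons, and S5-O1 joins sulfur to oxygen. C3-O1 drops to a single bond. C9-N4, drawn triple on the left, is drawn double on the right. The product `CO[C@H](C)[C@@H:3]1[O:1][S:5][N:4]=[C:9]1C(F)F` is a five-membered ring of C3, C9, N4, S5 and O1, and neither N4 nor S5 carries a formal charge in it. C3 now bears four different groups: a hydrogen, O1, C9 and the carbon with the methoxy group, and the drawing gives it one configuration. The level is B3LYP-D3(BJ)/def2-SVP throughout, and the kind of energy is electronic; every barrier is taken from the separated molecules; no structure was relaxed in a solvent model: each such model acts on the gas-phase geometries as they are. This step's barrier is 5.2 kcal/mol in the gas phase and 7.1 kcal/mol in a conductor-like polarizable continuum model of toluene, and the shift is +1.9 kcal/mol. Among the steps counted for the class, 52 in all, the median shift of the barrier is +1.9 kcal/mol; eight of ten lie between +1.2 kcal/mol and +2.7 kcal/mol; this step does not belong to those counted and lies within that span; such counts kept out most steps for which a remark of their own is given, as one is above. If a further step of this class is in question, the class's rule gives that step's barrier in the conductor-like model of toluene as the one in the gas phase plus 1.9 kcal/mol; the margin on that is 0.8 kcal/mol, the farthest that the span runs from its median; such a margin leaves the continuum model's own error aside. Put to this step, the rule gives 5.2 kcal/mol plus 1.9 kcal/mol, or 7.1 kcal/mol: to the tenth the barrier computed in the conductor-like model of toluene; had nothing been added, 1.9 kcal/mol would lie between the two.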